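How do these two molecules join up, and do the new bonds appear at the same moment or in turn?

Let us take it slowly and start from the drawing: `C/[C:1](C1OCCO1)=[S+:9]\[O-:8].O=C[CH:2]=[CH2:4]>>C[C@:1]1(C2OCCO2)[S:9][O:8][C@H:2](C=O)[CH2:4]1`. In the first partner, C1 carries a methyl group and a five-membered ring with two oxygen atoms. The ring carbon attached to C1 sits between those two oxygen atoms. C1 is doubly bonded to S9, and S9 is bonded to O8, so the three atoms C1, S9 and O8 stand in a row. S9 holds the formal positive charge and O8 the formal negative charge. C1 bears no hydrogen as drawn. In the second partner, C2 and C4 are joined by a double bond. C2 carries the aldehyde group and one hydrogen, and C4 is a methylene end with two hydrogens.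

As drawn, from left to right, this step is a 1,3-dipolar cycloaddition of a sulfine (a thiocarbonyl oxide) to an alkene.

Now compare the two sides of the arrow. The new ring holds C1, C4, C2, O8 and S9, which makes five atoms. Two bonds form: C1-C4 and O8-C2. C1-S9 drops to a single bond, and C4-C2 drops to a single bond. The methyl group and the ring with two oxygen atoms stay on C1, and the aldehyde group stays on C2. S9 ends up in the new ring between C1 and O8. The drawing tells us which atoms meet, but it leaves the height of the path and the timing of the new bonds open, and for those we need the calculation.

Two conventions hold from here on. The level is B3LYP-D3(BJ)/def2-SVP in the gas phase and the energies are given in electronic energy, unless something else is named; a barrier is counted from the complex of the two partners. By bond order is meant the Wiberg bond order in the IAO basis, by charge the IAO charge.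

Where on the path does the transition state lie? The transition state lies at 43% of the stretch of the path in which the bonds change. And how high is it? The calculation gives a barrier of 16.9 kcal/mol in electronic energy above the complex of the two partners at B3LYP-D3(BJ)/def2-SVP in the gas phase. Beside it stands a barrier of 26.0 kcal/mol in electronic energy above the complex of the two partners at ωB97M-V/def2-TZVP//B3LYP-D3(BJ)/def2-SVP in the gas phase.

Do C1-C4 and O8-C2 change together, or one after the other? Along the path O8-C2 lags behind C1-C4.

Now turn to the atoms C1 and C4 and the atoms O8 and C2 along the path. At 49% of the stretch of the path in which the bonds change the electronic energy at B3LYP-D3(BJ)/def2-SVP in the gas phase is 16.3 kcal/mol above the complex of the two partners, with C1-C4 at 1.99 Å (bond order 0.57), O8-C2 at 2.30 Å (0.31). The pairs to watch are still C1 with C4 and O8 with C2. At 96% of that stretch the energy is -14.7 kcal/mol, with C1-C4 at 1.57 Å (bond order 0.96), O8-C2 at 1.68 Å (0.83).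

At 96% of that stretch the path is not yet at its end: the energy there lies 14.4 kcal/mol above the minimum at the product end of the path. The calculation finds a reaction energy in electronic energy between the minima at the two ends of the path at B3LYP-D3(BJ)/def2-SVP in the gas phase that comes to -29.1 kcal/mol. Oxidised sulfur needs a larger basis than def2-SVP. B3LYP-D3(BJ)/def2-SVP puts this step's reaction energy too low: on the same geometries ωB97M-V/def2-TZVP gives -25.5 kcal/mol.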